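Which bonds have to be made and broken in `O=[C:7]1[CH2:8][C:5](C(F)F)=[C:6](Cl)[CH2:1][O:4]1>>O=[C:7]=[O:4].FC(F)[C:5](=[CH2:8])[C:6](Cl)=[CH2:1]`? C8-C7 breaks and C1-O4 breaks, and no two atoms that stand apart on the left are bonded on the right.

As drawn, from left to right, this step is a retro-hetero-Diels-Alder loss of carbon dioxide from a 3,6-dihydro-2-pyranone to a diene.

What is the molecule on the left? It is a six-membered cyclic ester. Its ring runs from the carbonyl carbon C7 through the methylene C8 to the alkene carbons C5 and C6, then through the methylene C1 to the ring oxygen O4, which is bonded to C7.

What sits at the reacting atoms? C5 carries a difluoromethyl group, and C6 carries a chlorine atom.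

What stands on the right? There are two molecules: carbon dioxide `O=[C:7]=[O:4]`, built from C7, its carbonyl oxygen and O4, and the open-chain diene `[CH2:1]=[C:6](Cl)[C:5](=[CH2:8])C(F)F`, whose four-carbon chain runs C8, C5, C6, C1.

Which bonds are new in character on that side? C8-C5 rises to a double bond, C6-C1 rises to a double bond at the other end of the chain, and O4-C7 rises to a double bond in the carbon dioxide. C5-C6, the double bond of the ring, drops to a single bond.

A reaction energy is the difference between the separate, relaxed molecules of the two sides; both levels are run on one set of geometries, from B3LYP-D3(BJ)/def2-SVP; all energies are electronic energies in the gas phase.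

From B3LYP-D3(BJ)/def2-SVP to B3LYP-D3(BJ)/def2-TZVP this step's reaction energy goes from 3.2 kcal/mol to -3.2 kcal/mol; that is a shift of -6.4 kcal/mol; so the reaction energy changes sign with the level.

Over 492 counted steps of this class, the shift has a median of -6.4 kcal/mol, eight of ten from -7.1 kcal/mol to -5.9 kcal/mol; among those counted, this step lies inside that span.

For a further step of this class, the reaction energy at B3LYP-D3(BJ)/def2-TZVP is estimated as the one at B3LYP-D3(BJ)/def2-SVP less 6.4 kcal/mol, usually to within 0.7 kcal/mol (how far that span reaches from its median); such a margin covers the move from one level to the other and says nothing of the error left at the second.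

On this step 3.2 kcal/mol less 6.4 kcal/mol gives -3.2 kcal/mol, which is the value computed at B3LYP-D3(BJ)/def2-TZVP to the tenth.

How often such an estimate holds was counted on some computed cases of the class; for further cases it may hold less often.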